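Look at the drawing and ask what sits on the reacting atoms: `C[C:2]#[N+:8][CH2-:9].C[C:3]#[C:6]c1ccccc1Cl>>C[C:2]1=[N:8][CH2:9][C:6](c2ccccc2Cl)=[C:3]1C`. The step drawn here, read from left to right, is a 1,3-dipolar cycloaddition of a nitrile ylide to an alkyne. Which atoms of the ylide take part? You have three in a row. C2 carries a methyl group and is triply bonded to N8, which bears a formal positive charge. N8 is bonded to C9, a methylene end with two hydrogens and a formal negative charge. And the alkyne? Its triple bond joins C3 and C6. C3 carries a methyl group, and C6 carries a phenyl ring with chlorine in the ortho position. Which bonds are new? You draw two: C2-C3 forms between the two methyl-bearing carbons, and C9-C6 forms between the methylene end and the aryl-bearing carbon. What do you find on the right-hand side? A five-membered ring of C2, N8, C9, C6 and C3, with C3-C6 drawn as a double bond and a carbon-nitrogen double bond between C2 and N8. The product carries neither formal charge. A solvent model enters by single points alone, on the geometries optimised in the gas phase; barriers are heights above the separated molecules; all barriers rest on electronic energies from B3LYP-D3(BJ)/def2-SVP. For this step the calculation gives a barrier of 4.4 kcal/mol in the gas phase and of 5.9 kcal/mol in a conductor-like polarizable continuum model of acetonitrile; the shift with the change of medium is +1.5 kcal/mol. Taking the 305 counted steps of the class together, the shift of the barrier has +1.8 kcal/mol as its median and +1.1 kcal/mol to +2.6 kcal/mol as the span of eight in ten; this step is one of the counted; it lies within that span. For a further step that belongs to this class, the barrier in the gas phase plus 1.8 kcal/mol serves as the estimate of the one in the conductor-like model of acetonitrile; that estimate has a margin of 0.8 kcal/mol (so far does the span reach from its median); no error of a continuum model is in that margin, only the spread of the shift. Worked through for this step, 4.4 kcal/mol plus 1.8 kcal/mol equals 6.2 kcal/mol; in the conductor-like model of acetonitrile the calculation finds 5.9 kcal/mol, so that 0.3 kcal/mol lies between the two, inside the margin; without the 1.8 kcal/mol of the rule the gap is 1.5 kcal/mol.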